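`C=C[C:4]#[N+:2][O-:7].C/[N:6]=[CH:5]/CC(F)(F)F>>C=C[C:4]1=[N:2][O:7][C@@H:5](CC(F)(F)F)[N:6]1C`

`C=C[C:4]#[N+:2][O-:7].C/[N:6]=[CH:5]/CC(F)F>>C=C[C:4]1=[N:2][O:7][C@H:5](CC(F)F)[N:6]1C`

Read from left to right, both reactions drawn here are of one class: each is a 1,3-dipolar cycloaddition of a nitrile oxide to an imine.

The trifluoromethyl member and the difluoromethyl member differ at one place: a fluorine of the trifluoromethyl group stands as a hydrogen in the difluoromethyl group. Everything else is common to the two. One partner in each is the same nitrile oxide, in which C4 carries a vinyl group and a triple bond to N2, N2 carries the formal positive charge and O7 the formal negative charge. The other partner is an imine: N6 carries a methyl group and a double bond to C5, and C5 carries a hydrogen and a methylene carbon. That methylene carbon bears the changed group, which stands on no reacting atom and next to none: the methylene carbon lies between it and C5. In both members two bonds form, C4-N6 and O7-C5. C4-N2 drops from a triple to a double bond and N6-C5 drops to a single bond; no bond breaks as drawn. Each product is a neutral five-membered ring of C4, N2, O7, C5 and N6. Its C4 keeps the vinyl group, its N6 the methyl group, and its C5, now a stereocentre, holds a hydrogen and the fluorinated side chain.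

The zero of both barriers is the separated molecules; which barrier is the lower is said only for gaps over 1.0 kcal/mol; the energies in both media rest on the geometries optimised in the gas phase; electronic energy and the level B3LYP-D3(BJ)/def2-SVP hold for every barrier here.

The trifluoromethyl member's barrier stands at 4.6 kcal/mol and the difluoromethyl member's at 2.7 kcal/mol in the gas phase; the difluoromethyl member's is the lower by 1.9 kcal/mol.

In a conductor-like polarizable continuum model of toluene the barrier is 5.7 kcal/mol for the trifluoromethyl member and 4.0 kcal/mol for the difluoromethyl member; the gap is 1.7 kcal/mol, and the lower barrier is the difluoromethyl member's.

The change from the gas phase to the conductor-like model of toluene moves the trifluoromethyl member's barrier by +1.1 kcal/mol and the difluoromethyl member's by +1.3 kcal/mol; the gap, the difluoromethyl member's barrier less the trifluoromethyl member's, goes from -1.9 kcal/mol to -1.7 kcal/mol: a move of 0.2 kcal/mol.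

With 69 pairs of 60 reactions of this class counted, the median size of a barrier's move is 1.3 kcal/mol, that of a gap's move 0.2 kcal/mol; 0.9 kcal/mol or less holds for eight of ten gaps; where the gap is called in the gas phase, in 58 pairs, the order holds in the conductor-like model of toluene in 54, turns in none and is too close to call in 4; this pair is among those counted.

Turning to a further pair of the class, the gap in the conductor-like model of toluene is usually found within 0.9 kcal/mol of the gap in the gas phase; a barrier by itself moves by 1.3 kcal/mol in the median, at least twice as far as a gap (0.2 kcal/mol); how true the continuum model is lies outside these numbers.

With 0.2 kcal/mol, the move of this pair's gap lies within the 0.9 kcal/mol that eight of ten keep; the difluoromethyl member has the lower barrier in the gas phase and in the conductor-like model of toluene alike: the order holds.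

How often such an estimate holds was counted on some computed cases of the class; for further cases it may hold less often.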